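`FC(F)(F)OC[C:8]#[CH:1].Cl[B:9](Cl)[Cl:3]`

C1-B9 has to form, C8-Cl3 has to form as well, and B9-Cl3 has to break in `FC(F)(F)OC[C:8]#[CH:1].Cl[B:9](Cl)[Cl:3]>>FC(F)(F)OC/[C:8](=[CH:1]/[B:9](Cl)Cl)[Cl:3]`. As drawn, from left to right, this step is a haloboration of an alkyne, boron and the halogen adding to one side over four centres. The left side holds two separate molecules. The first, `[CH:1]#[C:8]COC(F)(F)F`, is a terminal alkyne, a propargyl ether whose oxygen carries a trifluoromethyl group. Its triple bond joins C1, the terminal carbon with its hydrogen, to the internal carbon C8, which bears the methylene group of the ether chain. The second, `Cl[B:9](Cl)[Cl:3]`, is boron trichloride, with B9 as its boron and Cl3 as the one of its three chlorine atoms that ends on carbon. The right side holds a single molecule, `FC(F)(F)OC/[C:8]([Cl:3])=[CH:1]/[B:9](Cl)Cl`, an alkenyl dichloroborane. C1-B9 is the new bond at the terminal carbon, and C8-Cl3 is the new bond at the internal carbon. B9-Cl3 is lost, leaving two chlorine atoms on boron. C1-C8, a triple bond on the left, is drawn as a double bond on the right. That double bond has a defined geometry as drawn: B9 and Cl3 stand cis to each other across it, and the methylene group on C8 stands trans to B9. A single level serves throughout, B3LYP-D3(BJ)/def2-SVP in the gas phase, for geometries and harmonic frequencies too; the class is one in which two molecules become one; both reaction energies are differences between the separate, relaxed molecules of the two sides, product side less reactant side; 298.15 K, every species an ideal gas at 1 atm. The electronic reaction energy of this step, -25.2 kcal/mol, becomes -11.5 kcal/mol in free energy: the correction amounts to +13.7 kcal/mol. Two molecules end as one, so free motion has turned into vibration: the entropy term alone comes to +11.4 kcal/mol; the remaining +2.3 kcal/mol of the correction comes from zero-point energy and thermal enthalpy. For the 22,021 computed steps of whatever class in which two molecules become one, the largest with 28 non-hydrogen atoms, the corrections centre on a median of +18.1 kcal/mol, with four in five between +16.1 kcal/mol and +19.7 kcal/mol; a step of an unknown class can go by this: add 18.1 kcal/mol to its electronic reaction energy, give or take 2.0 kcal/mol. That count is mostly of cycloadditions, though, and a whole class of any kind can lie outside its margin, often at about 15 kcal/mol. Counting this class alone, 62 steps give a median correction of +13.7 kcal/mol, four in five between +12.6 kcal/mol and +14.6 kcal/mol; this step's own correction lies inside that range. The finer rule puts the reaction energy in free energy of a further step of the class at its electronic reaction energy plus 13.7 kcal/mol, margin 1.1 kcal/mol, that range's farthest reach from its median; the two margins come from how far the corrections scatter; the error of the level itself is in neither. The coarser rule, worked on this step, gives -7.1 kcal/mol where the calculation has -11.5 kcal/mol: 4.4 kcal/mol apart, outside the coarser rule's margin of 2.0 kcal/mol. With the class's median, -25.2 kcal/mol plus 13.7 kcal/mol, the estimate for this step, -11.5 kcal/mol, meets the computed value to the tenth; the nearer estimate is the class's.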